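The forecaster thought at once of a shift of the acetyl group from carbon to oxygen. What can be read off the structures themselves? The reactant is `C[C:2](=O)[C:7](C)(C)[CH:6]=[O:1]` and the product is `C[C:2](=O)[O:1][CH:6]=[C:7](C)C`. C2-C7 breaks and C2-O1 forms. C7-C6 rises to a double bond, and C6-O1 drops to a single bond. The four reacting atoms C2, C7, C6 and O1 make up a four-membered ring at the transition state.

What did the forecaster make of that ring? The forecaster pictured O1 attacking the acetyl carbon while the bond to the quaternary carbon stretched. It reasoned that a four-centre shift would suffer from poor orbital alignment, so the barrier was expected to be high. The forecaster judged the reaction to be exothermic but forced through a small ring, and it reasoned that the transition state should therefore be central. The forecaster held that the acetyl carbon would sit between two weakly bound partners, so both partial bonds were expected to be long.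

What has to be known about the geometry? Only how long the two partial bonds are at the saddle point. The calculation gives 1.82 Å for C2-O1 and 2.14 Å for C2-C7 at the transition state.

A length alone does not tell how much bond there is, and a second measure is needed. In what follows, by bond order is meant the Wiberg bond order in the IAO basis, by charge the IAO charge, at B3LYP-D3(BJ)/def2-SVP on the data set's geometries. For the two bonds to the acetyl carbon the calculation gives a C2-O1 bond order of 0.46 at the transition state and a C2-C7 bond order of 0.35. For the two bonds of the remaining skeleton it gives a C7-C6 bond order of 1.33 and a C6-O1 bond order of 1.41. On how much of its change each bond has made: C2-O1 has made 43% of its change in bond order, and C2-C7 has made 63% of its change in bond order. On the pair as a whole: on average the two forming and breaking bonds stand at 53% of their change in bond order. The calculation also gives a synchronicity of 0.81 at the transition state.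

Where does the charge sit in the ring? The calculation puts 0.45 e on C2 at the transition state, -0.11 e on C7 and -0.40 e on O1.

How high is the saddle point? An energy means something only once its convention is fixed: energies are given in electronic energy at B3LYP-D3/TZVP in the gas phase, unless something else is named, and a barrier is counted from the reactant as the data set optimised it on its own. The energies are the RGD1 data set's own, at B3LYP-D3/TZVP; the set assigned the saddle point to this reaction with a trained classifier and reports no path followed from it at a DFT level; bond orders and charges are ours, at B3LYP-D3(BJ)/def2-SVP on the data set's geometries. For the forward direction the calculation gives a 49.1 kcal/mol barrier in electronic energy at B3LYP-D3/TZVP in the gas phase (above the reactant as the data set optimised it on its own). What does the balance of the two sides look like? The calculation gives a reaction energy of -5.1 kcal/mol in electronic energy at B3LYP-D3/TZVP in the gas phase (between the molecules of the two sides, each as the data set optimised it on its own). For the way back it gives a 54.2 kcal/mol reverse barrier in electronic energy at B3LYP-D3/TZVP in the gas phase (above the product as the data set optimised it on its own).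

Now the guesses, one at a time. On the bond that forms: the blind forecast of 1.90 Å for C2-O1 at the transition state came out 0.08 Å too long, which counts as a hit. On the bond that breaks: the forecast of 2.05 Å for C2-C7 came out 0.09 Å too short, which counts as a hit. On the character of the saddle point: the blind forecast that the transition state would be central holds: the transition state is central. On the height: the blind forecast of 42.0 kcal/mol for the barrier in electronic energy at B3LYP-D3/TZVP in the gas phase (above the reactant as the data set optimised it on its own) came out 7.1 kcal/mol too low.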